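What is the barrier of the step `C/[CH:1]=[C:4](\O)[CH:6]=[O:7]>>C[CH:1]1[O:7][CH:6]=[C:4]1O` in two kinds of calculation, and what is to be allowed for on a next step of its class? As drawn, C1 carries a methyl group and a hydrogen, C4 next to it carries a hydroxyl group, and C6 on the other side of C4 is an aldehyde carbon with its hydrogen and its double bond to O7. A carbon-oxygen bond forms, a carbon-carbon single bond becomes a double bond, a carbon-carbon double bond becomes a single bond and a carbon-oxygen double bond becomes a single bond: this pattern the step shares with the other members of its class, steps that start from one molecule, all from a public data set, all recomputed alike. The sorting looks at the changing bonds and at which of them share an atom, at nothing beyond in the molecule; the members hold up to 9 non-hydrogen atoms. The reactant is an open-chain enal of four carbons: C1 and C4 share the alkene double bond, and the single bond C4-C6 links that alkene to the aldehyde group. The aldehyde oxygen O7 and the alkene end C1 stand three bonds apart along the chain. C1-O7 forms and joins these two ends. C4-C1 drops to a single bond, C4-C6 rises to a double bond, and C6-O7 drops to a single bond. At the saddle point the reacting atoms form a ring of four atoms. The product is a four-membered cyclic ether, its ring made of three carbons and one oxygen. In it, C1 is a saturated carbon bearing the methyl group, O7 is an ether oxygen, and the new double bond joins C6 to C4, the carbon with the hydroxyl group. Barriers from the minimum at the reactant end of the path, in electronic energy, in the gas phase, on geometries optimised at B3LYP-D3(BJ)/def2-SVP. From M06-2X/def2-TZVP to ωB97M-V/def2-TZVP this step's barrier goes from 57.7 kcal/mol to 55.4 kcal/mol: by -2.3 kcal/mol. The class's own record, 123 steps computed alike: a median move of -2.5 kcal/mol, eight of ten from -3.0 kcal/mol to -2.0 kcal/mol: this step lies inside that span. The barrier at M06-2X/def2-TZVP with the class's median added came within 0.5 kcal/mol of the barrier at ωB97M-V/def2-TZVP in eight of ten or more of these steps: allow for as much on a next step of the class. Two distances for this step: 2.3 kcal/mol between its barriers at M06-2X/def2-TZVP and at ωB97M-V/def2-TZVP as they stand, 0.2 kcal/mol once the median is added (55.2 kcal/mol): the latter is within the allowance. The 123 steps counted include this step.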